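Notes to self on one ring closure, starting from the drawing: `Oc1ccc([C:4](/[CH:8]=[CH:3]\[CH:2]=[CH2:7])=[CH2:1])cc1>>Oc1ccc([C:4]2=[CH:8][CH:3]=[CH:2][CH2:7][CH2:1]2)cc1`. The para-hydroxyphenyl group sits on C4, and it is the one substituent on the reacting chain. C4 also holds the methylene end C1 through a double bond, and its third neighbour is C8. C8 and C3 carry one hydrogen each and share a double bond, drawn cis, with C4 and C2 on the same side of it. C2 carries one hydrogen too and is double-bonded to the other methylene end, C7. Read along the chain, that makes C1, C4, C8, C3, C2, C7: six carbons in a row, three double bonds alternating with two single bonds. The two ends of that chain are C1 and C7, and joining them closes a ring.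

The product side shows what that takes. C7-C1 forms, the one new bond of the step, and no bond breaks. No hydrogen moves: C1 and C7 are methylene carbons on both sides of the arrow, and C8, C3 and C2 keep their one hydrogen each. The pairs of the three double bonds shift round the chain. C4-C1, C3-C8 and C7-C2 each drop to a single bond, and C8-C4 and C2-C3 each rise to a double bond. The para-hydroxyphenyl group stays on C4, whose double bond now runs to C8 inside the new ring. The hydroxyl group and the phenol ring take part in none of these changes. The product as drawn holds a second six-membered ring beside the phenol ring, with two double bonds in it.

How high is the saddle point between these two ends of the path? Each number in a solvent rests on single points at the gas-phase geometries, in electronic energy at B3LYP-D3(BJ)/def2-SVP, and is set against the gas phase; the barrier is counted from the minimum at the reactant end of the path; up to 0.5 kcal/mol counts as about the same. For this closure the calculation finds a barrier of 17.9 kcal/mol in the gas phase. In acetonitrile the conductor-like model lowers the barrier by 0.2 kcal/mol and SMD lowers it by 0.8 kcal/mol: the first counts as about the same as in the gas phase. In toluene the conductor-like model lowers the barrier by 0.1 kcal/mol and SMD lowers it by 0.6 kcal/mol: the first counts as about the same as in the gas phase. Acetonitrile and toluene leave the barrier about where the other does, 0.1 kcal/mol apart, both in the conductor-like model. By charge is meant the IAO charge. As drawn, the labelled atoms are the six chain carbons C1, C4, C8, C3, C2 and C7: C7-C1 forms, C8-C4 and C2-C3 rise to double bonds, and C4-C1, C3-C8 and C7-C2 drop to single bonds. Signs aside, the labelled atoms bear about as much charge at the transition state as at the reactant end of the path. Of every 100 steps computed alike whose labelled atoms bear about as much charge, signs aside, at the transition state, acetonitrile in the conductor-like model lowers the barrier in 51, leaves it about the same in 33 and raises it in 16: this step is one of the 33 with about the same barrier; in SMD acetonitrile lowers this step's barrier.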